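`Clc1cccc([C:9]#[N+:1][O-:5])c1.CCO[C:2]#[CH:6]`

A chlorophenyl ring sits on C9 of `Clc1cccc([C:9]#[N+:1][O-:5])c1`. C9 shares a triple bond with N1, which carries a formal positive charge, and O5 stands at the other end of this three-atom chain with a formal negative charge. The partner is `CCO[C:2]#[CH:6]`, with a triple bond between C2 and C6. C2 bears the ethoxy group through its oxygen, and C6 bears one hydrogen.

The two ends of the chain can meet the two alkyne carbons in two ways. Each way closes a five-membered ring of O5, N1, C9, C2 and C6, and the ways differ in which atom meets which. One path is drawn as `Clc1cccc([C:9]#[N+:1][O-:5])c1.CCO[C:2]#[CH:6]>>CCO[c:2]1[c:9](-c2cccc(Cl)c2)[n:1][o:5][cH:6]1`. It goes by the name substituted carbon at carbon: C9-C2 forms and O5-C6 forms, which joins the aryl-bearing carbon to the ethoxy-bearing carbon. The other path is drawn as `Clc1cccc([C:9]#[N+:1][O-:5])c1.CCO[C:2]#[CH:6]>>CCO[c:2]1[o:5][n:1][c:9](-c2cccc(Cl)c2)[cH:6]1`. It goes by the name substituted carbon at oxygen: C9-C6 forms and O5-C2 forms, which joins the ethoxy-bearing carbon to the ring oxygen.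

From the structures alone the forecaster reasoned that C9 would be the electrophilic end of the dipole and that O5 would be its nucleophilic end. It reasoned that the ethoxy group would push electron density onto C6 and that C2 would be left relatively poor in electrons. The forecaster judged that C9 with C6 and O5 with C2 would pair charge with charge at both new bonds. It thought that C9 with C2 and O5 with C6 would be mismatched at both bonds. The forecaster argued that aryl and ethoxy groups on adjacent ring carbons would add a further penalty at the transition state. The forecaster expected that the substituted carbon at oxygen path would have the lower barrier by a clear gap.

The level is ωB97M-V/def2-TZVP//B3LYP-D3(BJ)/def2-SVP in the gas phase, the energies are given in electronic energy and a barrier is counted from the separated molecules, unless something else is named. On the two barriers, the blind forecast that the substituted carbon at oxygen path would have the lower barrier holds: the barrier in electronic energy above the separated molecules at ωB97M-V/def2-TZVP//B3LYP-D3(BJ)/def2-SVP in the gas phase on the substituted carbon at oxygen path, 13.1 kcal/mol, is lower than that on the substituted carbon at carbon path, 15.8 kcal/mol. Now the gap. The blind forecast of 4.0 kcal/mol for the gap by which the substituted carbon at oxygen path would lie below the other, both barriers taken in electronic energy above the separated molecules at ωB97M-V/def2-TZVP//B3LYP-D3(BJ)/def2-SVP in the gas phase, came out 1.3 kcal/mol too large, which counts as a hit.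

How far have the new bonds come at the transition states? By bond order is meant the Wiberg bond order in the IAO basis, by charge the IAO charge, at B3LYP-D3(BJ)/def2-SVP. In each case the reacting atoms form a ring of five atoms at the transition state. The transition state is early in both paths. C9-C2 has made 22% of its change in bond order at the transition state of the substituted carbon at carbon path, and O5-C6 has made 18% of its change in bond order. Across the fork, C9-C6 has made 24% of its change in bond order at the transition state of the substituted carbon at oxygen path, and O5-C2 has made 10% of its change in bond order.

What do the energies say when the two paths stand side by side? The barrier in electronic energy above the separated molecules at ωB97M-V/def2-TZVP//B3LYP-D3(BJ)/def2-SVP in the gas phase of the substituted carbon at carbon path lies 2.7 kcal/mol above that of the substituted carbon at oxygen path. The substituted carbon at oxygen path is favoured over the substituted carbon at carbon path, of the paths computed. For the same structures, the barrier in electronic energy above the separated molecules at B3LYP-D3(BJ)/def2-SVP in the gas phase on the substituted carbon at carbon path, 11.1 kcal/mol, is higher than that on the substituted carbon at oxygen path, 7.2 kcal/mol. The ring products are `CCOc1conc1-c1cccc(Cl)c1` and `CCOc1cc(-c2cccc(Cl)c2)no1`. The reaction energy in electronic energy between the separate, relaxed molecules of the two sides at ωB97M-V/def2-TZVP//B3LYP-D3(BJ)/def2-SVP in the gas phase on the substituted carbon at oxygen path, -95.0 kcal/mol, is lower than that on the substituted carbon at carbon path, -88.0 kcal/mol.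

Where do the two transition states differ in charge? At the aryl-bearing carbon, the charge on C9 at the transition state of the substituted carbon at oxygen path, 0.05 e, and that at the transition state of the substituted carbon at carbon path, 0.03 e, are about the same. The alkyne carbons appear as C2 with a charge of 0.11 e at the transition state of the substituted carbon at carbon path and C6 with a charge of -0.28 e. Across the fork they appear as C6 with a charge of -0.34 e at the transition state of the substituted carbon at oxygen path and C2 with a charge of 0.20 e. On the chain's oxygen, the charge on O5 at the transition state of the substituted carbon at oxygen path, -0.38 e, is more negative than that at the transition state of the substituted carbon at carbon path, -0.28 e.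

Does the barrier go along with the charge on O5 here?

In this pair the lower barrier in electronic energy above the separated molecules at ωB97M-V/def2-TZVP//B3LYP-D3(BJ)/def2-SVP in the gas phase goes with the more negative charge on O5 at the transition state.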